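Start with the ring as drawn, `C[C:1]1(C)[CH:5]=[C:6](c2ccc(Br)cc2)[CH:8]=[CH:3][S:7]1`. Two methyl groups sit on C1, and C1 is bonded to S7. C5 and C3 carry hydrogen, and C6 carries a 4-bromophenyl group. The partner, `C[C:6]1=[CH:5][C:1](C)(C)[S:7][CH:3]=[CH:8]1`, has a methyl group on C6 and is otherwise the same.

What happens to the ring? The reaction is `C[C:1]1(C)[CH:5]=[C:6](c2ccc(Br)cc2)[CH:8]=[CH:3][S:7]1>>C[C:1](C)=[CH:5]/[C:6](c1ccc(Br)cc1)=[CH:8]\[CH:3]=[S:7]`. S7-C1 breaks, C1-C5 and C6-C8 become double bonds, C5-C6 and C3-C8 become single bonds, and the ring opens into a chain that ends in a carbon-sulfur double bond. C6 is joined to C5, and C5 to C1. C6 belongs to neither end of the breaking bond and is a neighbour of neither end. The varied group stands further off.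

What should a group out there do? The forecaster reasoned that positive character would develop at C1 as the bond stretched and would spread through C5 onto C6. It expected an aryl ring to spread that charge over its pi system, and it expected a methyl group to do so only weakly. The forecaster concluded that the 4-bromophenyl member should have the lower barrier by a small gap.

How high are the two barriers? What follows is electronic energy at ωB97M-V/def2-TZVP on geometries from B3LYP-D3(BJ)/def2-SVP in the gas phase wherever nothing else is named, with each barrier counted from the reactant at its lowest located minimum. The blind forecast that the 4-bromophenyl member would have the lower barrier does not hold: the barrier in electronic energy above the reactant at its lowest located minimum at ωB97M-V/def2-TZVP//B3LYP-D3(BJ)/def2-SVP in the gas phase for the 4-bromophenyl member, 32.0 kcal/mol, is higher than that for the methyl member, 30.6 kcal/mol. On the size of the gap, the blind forecast of 1.5 kcal/mol for the gap by which the 4-bromophenyl member would lie below the other, both barriers taken in electronic energy above the reactant at its lowest located minimum at ωB97M-V/def2-TZVP//B3LYP-D3(BJ)/def2-SVP in the gas phase, came out 2.9 kcal/mol too large. Side by side, the barrier in electronic energy above the reactant at its lowest located minimum at ωB97M-V/def2-TZVP//B3LYP-D3(BJ)/def2-SVP in the gas phase of the methyl member lies 1.4 kcal/mol below that of the 4-bromophenyl member.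

What does each transition state show at the breaking bond? By bond order is meant the Wiberg bond order in the IAO basis, by charge the IAO charge, at B3LYP-D3(BJ)/def2-SVP. The bond to ask about is S7-C1, with the charges on its two ends. The two members are about the same in the share of its change in bond order that S7-C1 has made, the charge on S7 and the charge on C1, all at the transition state.

Where along the path do the two saddle points stand? The transition state is late in both members.

And where does the step end? For the open chain against the ring, the reaction energy in electronic energy between the separate, relaxed molecules of the two sides at ωB97M-V/def2-TZVP//B3LYP-D3(BJ)/def2-SVP in the gas phase for the 4-bromophenyl member, 21.2 kcal/mol, is higher than that for the methyl member, 17.6 kcal/mol.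

What do the two barriers come to at the level of the geometries? Here the calculation has a barrier for the 4-bromophenyl member of 23.6 kcal/mol in electronic energy above the reactant at its lowest located minimum at B3LYP-D3(BJ)/def2-SVP in the gas phase. Beside it stands a barrier for the methyl member of 22.6 kcal/mol in electronic energy above the reactant at its lowest located minimum at B3LYP-D3(BJ)/def2-SVP in the gas phase.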